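The bonds that have to be made and broken, named by their atom labels, stand in the reaction as drawn: `COC(OC)[C:2](=[C:3]=[O:6])[C:5](C)=[O:10].[CH2:4]=[O:1]>>COC(OC)[C:2]1=[C:5](C)[O:10][CH2:4][O:1][C:3]1=[O:6]`. The step drawn here, read from left to right, is a [4+2] cycloaddition of an alpha-oxoketene with a carbonyl compound to a 1,3-dioxin-4-one. The left side holds two molecules. In the alpha-oxoketene `COC(OC)[C:2](=[C:3]=[O:6])[C:5](C)=[O:10]`, C3 is the ketene carbon, and C5 is the carbonyl carbon of the acetyl group, with O10 as its oxygen. The partner `[CH2:4]=[O:1]` is formaldehyde, with C4 as its carbon and O1 as its oxygen. The right side holds one molecule, `COC(OC)[C:2]1=[C:5](C)[O:10][CH2:4][O:1][C:3]1=[O:6]`. Two bonds form: O10-C4 joins the acetyl oxygen to the formaldehyde carbon, and C3-O1 joins the ketene carbon to the formaldehyde oxygen. The new ring has six atoms, in the order C2, C5, O10, C4, O1, C3. No pair of atoms is parted in the drawing; what goes is double-bond character. C4-O1 drops to a single bond, O10-C5 drops to a single bond, and C2-C3 drops to a single bond. C5-C2 rises to a double bond. Of the reacting atoms, C4 carries two hydrogens, C5 carries a methyl group and C2 carries a dimethoxymethyl group. O6 stands outside the ring as the carbonyl oxygen on C3. A reaction energy here is the product side's energy less the reactant side's, taken between the separate, relaxed molecules of the two sides; throughout this class two molecules become one; energies, geometries and harmonic frequencies alike come from B3LYP-D3(BJ)/def2-SVP, gas phase; 298.15 K, every species an ideal gas at 1 atm. This step has an electronic reaction energy of -36.7 kcal/mol; in free energy it stands at -17.7 kcal/mol: a correction of +19.0 kcal/mol. +14.6 kcal/mol is the entropy term by itself: two freely moving molecules have become one, which trades translation and rotation for vibration; the remaining +4.4 kcal/mol of the correction comes from zero-point energy and thermal enthalpy. For the 22,021 computed steps of whatever class in which two molecules become one, the largest with 28 non-hydrogen atoms, the correction has a median of +18.1 kcal/mol, and four in five lie between +16.1 kcal/mol and +19.7 kcal/mol; so a step of no known class is estimated by its electronic reaction energy plus 18.1 kcal/mol, with 2.0 kcal/mol as the margin. The margin is too narrow for some kinds of joining, though, whose correction is only about 15 kcal/mol. The 473 steps counted for this class have their median correction at +19.7 kcal/mol, and four in five of the corrections lie between +18.8 kcal/mol and +20.5 kcal/mol; the step told here stands inside that range. The class's rule gives a further step's reaction energy in free energy as its electronic reaction energy plus 19.7 kcal/mol, give or take 0.9 kcal/mol, that range's farthest reach from its median; neither margin says how accurate a reaction energy is at this level: each measures the spread of the correction. Here the rule by the count of molecules yields -18.6 kcal/mol and the calculation -17.7 kcal/mol: a gap of 0.9 kcal/mol, inside that rule's margin of 2.0 kcal/mol. With the class known, -36.7 kcal/mol plus 19.7 kcal/mol comes to -17.0 kcal/mol, which leaves 0.7 kcal/mol to the computed -17.7 kcal/mol, inside the class's margin of 0.9 kcal/mol; on this step the class's rule is the closer of the two.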